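The ring in which the bonds change holds five atoms, and they come from the two molecules of `[N-:9]=[N+:6]=[O:4].C[C:7]#[C:1]c1cccc(F)c1>>C[c:7]1[n:9][n:6][o:4][c:1]1-c1cccc(F)c1`: N9, N6 and O4 from one, C7 and C1 from the other. One molecule is nitrous oxide, a chain of three atoms with N6 in the middle. As drawn, N6 carries a formal positive charge, the end atom N9 carries a formal negative charge, and the other end atom, O4, is double-bonded to N6. The other molecule is an alkyne whose triple bond joins C7 and C1. C7 carries a methyl group. C1 carries a phenyl ring with a fluorine atom in a meta position to the point of attachment. All the substituents sit on the alkyne, one on each of its two carbons. The two ends of the chain add across the triple bond: O4-C1 forms at one alkyne carbon and N9-C7 forms at the other. O4-N6 drops to a single bond, and C1-C7 drops to a double bond. The new ring of the product has five atoms, with its two nitrogens adjacent and its oxygen bonded to N6 and C1. The numbers of 39 reactions of our own computing, each, as drawn, a 1,3-dipolar cycloaddition of nitrous oxide to an alkyne, stand together on a card (a summary in numbers, counted over reactions of one class) of this reaction's class; all of them pair nitrous oxide with a disubstituted alkyne. Measured from the separated molecules, every barrier here is an electronic energy at ωB97M-V/def2-TZVP//B3LYP-D3(BJ)/def2-SVP in the gas phase. 29.0 kcal/mol is the card's median barrier, and 27.3 kcal/mol to 30.2 kcal/mol holds eight of ten of its barriers. The card checks itself: one member is left out and estimated by the median of the rest, and so each in turn; the mean miss is 1.0 kcal/mol, and for 95% of the members the estimate comes within two kcal/mol. Made without this reaction, the estimate is 28.9 kcal/mol. This reaction's barrier from the calculation itself is 30.3 kcal/mol. This barrier lies at the upper edge of the span in which eight of ten of the card's barriers lie, within 0.1 kcal/mol of that end. The estimate stands 1.4 kcal/mol too low, which is larger than the 1.0 kcal/mol that the card errs by on the mean. At the saddle point, O4-C1 spans 2.12 Å to 2.22 Å over the card's middle eight tenths, is estimated at 2.18 Å and calculated at 2.20 Å; N9-C7 spans 1.98 Å to 2.07 Å over the card's middle eight tenths, is estimated at 2.04 Å and calculated at 2.02 Å.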